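A: Start with the drawing, `C1COC(/[CH:2]=[CH:6]/[CH2:7][O:5][CH:1]=[CH2:3])O1`. A vinyl ether, C3, C1 and O5, hangs on the methylene carbon C7. C7 is joined to the alkene C6 and C2, and C2 carries a five-membered dioxolane ring, attached through its acetal carbon.

B: And the product?

A: `C1COC([C@@H:2]([CH2:3][CH:1]=[O:5])[CH:6]=[CH2:7])O1`. C3-C2 forms and O5-C7 breaks. C1-O5 rises to a double bond, which gives the aldehyde, and C7-C6 rises to a double bond, which gives the terminal vinyl group. C3-C1 drops to a single bond, and C6-C2 drops to a single bond. The dioxolane stays on C2, which becomes a stereocentre.

B: What shape has the saddle point?

A: The reacting atoms form a ring of six atoms, and the path in question is the boat.

B: What would someone say who had only the drawings?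

A: The forecaster reasoned that the carbon-oxygen bond is the weaker of the two. It reasoned that oxygen could take up negative charge on its way to a carbonyl oxygen. The acetal on C2, whose oxygens lie beyond a saturated carbon and in fact withdraw electrons inductively, was mistakenly expected to stabilise cationic character in the allylic part. So the forecaster expected the breaking to come before the making.

B: And the place of the saddle point, and the number of stages?

A: The forecaster judged that the transition state would be central. It pictured a single stage, with one transition state and no intermediate expected.

B: The height?

A: The forecaster argued that a boat should suffer from eclipsing and from a poor alignment of the two fragments' orbitals. The barrier was therefore expected to lie above that of a chair.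

B: Then the calculation. Conventions, please.

A: For the energies, what follows is electronic energy at B3LYP-D3(BJ)/def2-SVP in the gas phase wherever nothing else is named, with each barrier counted from the minimum at the reactant end of the path. For the bonds, bond orders are Wiberg bond orders in the IAO basis.

B: Where do the two ends of the six-atom chain stand near the start of the stretch?

A: 4% into the stretch of the path in which the bonds change, the electronic energy at B3LYP-D3(BJ)/def2-SVP in the gas phase stands at 18.4 kcal/mol above the minimum at the reactant end of the path; C3-C2 is 2.69 Å long (bond order 0.04), O5-C7 is 1.50 Å long (0.86).

B: Next I would look at the top. Where is it, and how high?

A: In the calculation the transition state comes at 41% of the stretch of the path in which the bonds change. The top of the path corresponds to a 31.3 kcal/mol barrier in electronic energy above the minimum at the reactant end of the path at B3LYP-D3(BJ)/def2-SVP in the gas phase. A single point on the same geometry yields a 37.6 kcal/mol barrier in electronic energy above the minimum at the reactant end of the path at ωB97M-V/def2-TZVP//B3LYP-D3(BJ)/def2-SVP in the gas phase.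

B: How does that compare with the blind number?

A: The blind forecast of 34.0 kcal/mol for the barrier in electronic energy above the minimum at the reactant end of the path at B3LYP-D3(BJ)/def2-SVP in the gas phase lies 2.7 kcal/mol over the calculated value.

B: And the position?

A: On where the saddle point sits, the blind forecast that the transition state would be central holds: judged by how far the bond changes have come, the transition state is central.

B: Now the far side. What do the new carbon-carbon contact and the old ether link look like there?

A: 73% into the stretch of the path in which the bonds change, the electronic energy at B3LYP-D3(BJ)/def2-SVP in the gas phase stands at 20.0 kcal/mol above the minimum at the reactant end of the path; C3-C2 is 2.04 Å long (bond order 0.69), O5-C7 is 2.29 Å long (0.09).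

B: Which of the two bonds reaches its midpoint where?

A: O5-C7 is half changed at 36% of the stretch of the path in which the bonds change, and C3-C2 is half changed at 57% of that stretch.

B: So the sequence?

A: The blind forecast that O5-C7 would change before C3-C2 along the path holds: along the path O5-C7 changes before C3-C2.

B: Any halt along the way?

A: As to the form of the path, the forecast that the path would run in one stage holds: the path runs in one stage.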